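`[BH3-:6][NH3+:5].C/[CH:9]=[N:8]/C>>[BH2:6][NH2:5].C[CH2:9][NH:8]C`

`[BH3-:6][NH3+:5].C/[N:8]=[CH:9]/C1CC1>>[BH2:6][NH2:5].C[NH:8][CH2:9]C1CC1`

As drawn, from left to right, either reaction is a transfer of two hydrogens from an amine borane to an imine.

Same in both: the amine borane, with B6 bonded to N5 and three hydrogens on each of them, H6 among those on B6 and H5 among those on N5. Also the same: the imine's double bond between C9 and N8, a methyl group on N8 and one hydrogen on C9. The bond changes are shared by the methyl member and the cyclopropyl member: H5-N8 forms and H6-C9 forms, while H5-N5 breaks and B6-H6 breaks. C9-N8 drops to a single bond. The one changed group is the group on C9: methyl in the methyl member, cyclopropyl in the cyclopropyl member. It sits directly on C9, an atom that gains a bond. Products: one boron-nitrogen molecule, with B6 and N5 still bonded and two hydrogens left on each, plus a secondary amine, where N8 carries the former H5 and C9 carries the former H6.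

The barriers are given in electronic energy, in the gas phase; one set of geometries, from B3LYP-D3(BJ)/def2-SVP, serves both levels; for either member a barrier is the height above the separated molecules; gaps of 1.0 kcal/mol or less are left uncalled. The barriers at B3LYP-D3(BJ)/def2-SVP are 5.2 kcal/mol for the methyl member and 6.5 kcal/mol for the cyclopropyl member, a gap of 1.3 kcal/mol with the methyl member as the lower. At ωB97M-V/def2-TZVP one finds a barrier of 12.7 kcal/mol for the methyl member and of 13.6 kcal/mol for the cyclopropyl member: the two lie 0.9 kcal/mol apart, too close to call. Going from B3LYP-D3(BJ)/def2-SVP to ωB97M-V/def2-TZVP, the barrier of the methyl member moves by +7.5 kcal/mol, that of the cyclopropyl member by +7.1 kcal/mol; with its sign, as the cyclopropyl member's barrier less the methyl member's, the gap reads +1.3 kcal/mol and then +0.9 kcal/mol: a move of 0.4 kcal/mol. With 77 pairs of 79 reactions of this class counted, a barrier's move has a median size of 7.5 kcal/mol, a gap's move one of 0.5 kcal/mol, and eight of ten gaps move by no more than 1.2 kcal/mol; where the gap is called at B3LYP-D3(BJ)/def2-SVP, in 45 pairs, the order holds at ωB97M-V/def2-TZVP in 35, turns in none and is too close to call in 10; this pair is one of those counted. As for a further pair of this class, the estimate of the gap at ωB97M-V/def2-TZVP is the gap at B3LYP-D3(BJ)/def2-SVP, to within 1.2 kcal/mol in eight cases of ten; against a gap's 0.5 kcal/mol, a barrier's own median move is 7.5 kcal/mol: twice as much or more; what is counted is what the change of level does to a pair's gap, not the error of either level. This pair's own move of the gap, 0.4 kcal/mol, lies within the 1.2 kcal/mol that covers eight cases of ten; and the order that is called at B3LYP-D3(BJ)/def2-SVP cannot be called at ωB97M-V/def2-TZVP.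

How often such an estimate holds was counted on some computed cases of the class; for further cases it may hold less often.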